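`C/[N:2]=[C:5](O)/[C:9](C)=[CH:4]/O`

Let us draw the ring in which the bonds change: N2, C5, C9 and C4, four atoms, and at the saddle point these reacting atoms form a ring of four. The starting material is `C/[N:2]=[C:5](O)/[C:9](C)=[CH:4]/O`. We read along the chain. N2 carries a methyl group and is doubly bonded to C5. C5 carries a hydroxyl group and is singly bonded to C9. C9 carries a methyl group and is doubly bonded to C4, which holds a hydrogen and a hydroxyl group of its own. The two ends of this chain are N2 and C4, and they are unbonded in the open form.

Now the product, `C[N:2]1[C:5](O)=[C:9](C)[C@@H:4]1O`. Here C4-N2 forms, and that is the one new bond as drawn. C5-N2 drops to a single bond. C9-C4 drops to a single bond. C5-C9 rises to a double bond. So the two double bonds of the chain become one double bond in the middle, and C4 ends up as a carbon with four different neighbours.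

That is all the drawing gives us, and an energy has to come from the calculation. A word on conventions as we write numbers on the board: what follows is electronic energy at B3LYP-D3(BJ)/def2-SVP in the gas phase wherever nothing else is named, with each barrier counted from the minimum at the reactant end of the path.

How high is the climb to this four-membered saddle point? For the geometry's own level the calculation gives a barrier in electronic energy above the minimum at the reactant end of the path at B3LYP-D3(BJ)/def2-SVP in the gas phase that comes to 39.1 kcal/mol. And where does the closed product lie against the open chain? There the calculation gives a reaction energy in electronic energy between the minima at the two ends of the path at B3LYP-D3(BJ)/def2-SVP in the gas phase that comes to 22.5 kcal/mol.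

How much do these two numbers move when we keep the optimised structures as they are and put single points on them?

We go on, and the calculation gives a barrier in electronic energy above the minimum at the reactant end of the path at M06-2X/def2-TZVP//B3LYP-D3(BJ)/def2-SVP in the gas phase that comes to 40.8 kcal/mol. Against our starting value, going from B3LYP-D3(BJ)/def2-SVP to M06-2X/def2-TZVP//B3LYP-D3(BJ)/def2-SVP, in electronic energy in the gas phase, raises the barrier, counted from the minimum at the reactant end of the path, by 1.7 kcal/mol. For the ring closure as a whole we get a reaction energy in electronic energy between the minima at the two ends of the path at M06-2X/def2-TZVP//B3LYP-D3(BJ)/def2-SVP in the gas phase that comes to 19.6 kcal/mol.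

Then we move along once again, and the calculation gives a barrier in electronic energy above the minimum at the reactant end of the path at ωB97M-V/def2-TZVP//B3LYP-D3(BJ)/def2-SVP in the gas phase that comes to 39.2 kcal/mol. Beside it stands a reaction energy in electronic energy between the minima at the two ends of the path at ωB97M-V/def2-TZVP//B3LYP-D3(BJ)/def2-SVP in the gas phase that comes to 18.8 kcal/mol. As for the barrier's shift, going from B3LYP-D3(BJ)/def2-SVP to ωB97M-V/def2-TZVP//B3LYP-D3(BJ)/def2-SVP, in electronic energy in the gas phase, moves the barrier, counted from the minimum at the reactant end of the path, by 0.1 kcal/mol, which counts as about the same.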